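The bonds to be made and broken stand in this reaction, `CC(C)[C@H:5](CC#N)[C:8](=O)[CH:6]=[N+:2]=[N-:1]>>CC(C)[C@H:5](CC#N)[CH:6]=[C:8]=O.[N:2]#[N:1]`: C5-C6 forms, C5-C8 breaks and C6-N2 breaks. As drawn, from left to right, this step is a Wolff rearrangement.

What do you have on the left? One molecule, a diazo ketone. Look at C8 in it: this is the carbonyl carbon, it carries the oxygen, and its two other bonds go to C5 and C6. Now take C6: it bears one hydrogen and is drawn with a double bond to N2, and N2 has a double bond to the end nitrogen, N1. N2 carries the formal plus charge, N1 the formal minus charge. And what stands on C5 beyond C8? You find one hydrogen, an isopropyl group and a cyanomethyl group, that is, a methylene carbon that carries the cyano group. C5 is a stereocentre on both sides of the arrow. You will find no bond of the isopropyl group or of the cyano group among the bonds that change, and no partner takes part: the left side holds a single molecule.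

What is new on the right? The formal charges are gone, and there are two molecules. One is a ketene: C5 is now bonded to C6, C8-C6 rises to a double bond, and C8 bears that double bond and its double bond to the oxygen, while C6 keeps its hydrogen. The other is dinitrogen, in which N2-N1 has become a triple bond.

Counted from the reactant at its lowest located minimum; in this class one molecule passes through the saddle point; all at B3LYP-D3(BJ)/def2-SVP, geometries and harmonic frequencies too, as an ideal gas at 298.15 K and 1 atm. Added here are the changes in zero-point energy and thermal enthalpy and the entropy term, which is minus the temperature times the change in entropy. A correction of -4.5 kcal/mol leads from 43.7 kcal/mol in electronic energy to 39.2 kcal/mol in free energy. By itself the entropy term is -1.6 kcal/mol: on one molecule's way to the saddle point, translation and nearly all rotation stay as they were. 104 reactions counted for the class: a median correction of -4.9 kcal/mol, four in five between -5.6 kcal/mol and -3.6 kcal/mol; here it lies inside that range. Taking 4.9 kcal/mol off the electronic barrier of each of these reactions gave the one in free energy to within 1.3 kcal/mol in at least four cases in five: the margin to keep. 43.7 kcal/mol less 4.9 kcal/mol leaves 38.8 kcal/mol; computed: 39.2 kcal/mol; the gap, 0.4 kcal/mol, lies inside the margin. On the same geometries the more reliable ωB97M-V/def2-TZVP gives this step an electronic barrier of 34.1 kcal/mol.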